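What does the transition state of the step `COC[S:2]C.Fc1c(F)c(F)c([C:5](=[O:7])[O:6][OH:9])c(F)c1F>>COC[S@@:2](C)=[O:9].Fc1c(F)c(F)c([C:5]([OH:7])=[O:6])c(F)c1F` look like, and how high is its barrier? The forecaster thought that S2 would attack O9 along the axis of the O9-O6 bond and that H9 would shift to O7 in the same event. The step drawn here, read from left to right, is an oxidation of a sulfide or thiophene at sulfur by a peracid. Partner A is `COC[S:2]C`, which bears S2, and partner B is `[O:7]=[C:5]([O:6][OH:9])c1c(F)c(F)c(F)c(F)c1F`, which bears H9, C5, O6, O7 and O9.

The forecaster assumed that H9 would already lie near O7 in the peracid, and that the proton shift would need little reorganization. The forecaster reasoned that the electron-withdrawing pentafluorophenyl ring would stabilize the carboxylate character developing on O6 and O7, and that this would lower the barrier. It judged that the methoxymethyl group on sulfur would blunt S2 only slightly, and that sulfur would remain a soft, polarizable attacker. The forecaster expected a strongly exothermic step, since a weak oxygen-oxygen bond would be traded for a strong sulfur-oxygen bond. It concluded that the transition state should be early. At that point the O9-O6 bond should be stretched, and the proton should be only beginning to move toward O7.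

Now the calculation. The optimised transition state has a single imaginary frequency of 285i cm-1, and the path has a single stage. The bond from oxygen to the migrating proton goes from O9-H9 at 1.00 Å at the reactant end of the path to O9-H9 at 1.00 Å at the transition state. The atom receiving the proton stands with H9-O7 at 1.77 Å. The forecast of 1.75 Å for H9-O7 is 0.02 Å shorter than the calculated value and counts as a hit. The oxygen-oxygen bond goes from O9-O6 at 1.43 Å at the reactant end of the path to O9-O6 at 1.76 Å at the transition state. The forecast of 1.85 Å for O9-O6 is 0.09 Å longer than the calculated value and counts as a hit. The sulfur-oxygen contact appears as S2-O9 at 2.26 Å, set against S2-O9 at 1.54 Å at the product end of the path.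

How far have the bonds come? By bond order is meant the Wiberg bond order in the IAO basis, by charge the IAO charge, at B3LYP-D3(BJ)/def2-SVP. The transition state carries a bond order of 0.37 for S2-O9 at the transition state and a bond order of 0.57 for O9-O6. The bond order of O9-H9 at the transition state, 0.75, is larger than that of O9-O6, 0.57. O9-O6 has covered 41% of the way to its product bond order at the transition state, and S2-O9 has covered 30% of the way to its product bond order. H9-O7 has covered 15% of the way to its product bond order, while O9-H9 has covered -2% of the way to its product bond order. On average the four forming and breaking bonds stand at 21% of their change in bond order, and the step has a synchronicity of 0.54 at the transition state. The blind forecast that the transition state would be early holds: the saddle point is early.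

The sequence along the reaction coordinate comes next. Along the path O9-O6 changes before H9-O7, and along the path H9-O7 lags behind S2-O9. Along the path H9-O7 and O9-H9 change together. Of the stretching of the four forming and breaking bonds in the imaginary mode, S2-O9 makes up 52%, and of the stretching of the four forming and breaking bonds in the imaginary mode, O9-O6 makes up 46%.

Energies remain. Barriers are counted from the separated molecules; unless something else is named they are given in electronic energy, in the gas phase, at B3LYP-D3(BJ)/def2-TZVP//B3LYP-D3(BJ)/def2-SVP. For the overall change the calculation gives a reaction energy of -43.6 kcal/mol in electronic energy between the separate, relaxed molecules of the two sides at B3LYP-D3(BJ)/def2-TZVP//B3LYP-D3(BJ)/def2-SVP in the gas phase. Turning to the frontier orbitals, partner A has the HOMO of partner A at -6.2 eV at B3LYP-D3(BJ)/def2-SVP, and partner B has the LUMO of partner B at -2.4 eV at B3LYP-D3(BJ)/def2-SVP. The gap from the HOMO of partner B to the LUMO of partner A at B3LYP-D3(BJ)/def2-SVP, 9.0 eV, is larger than the gap from the HOMO of partner A to the LUMO of partner B at B3LYP-D3(BJ)/def2-SVP, 3.8 eV.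

Reaching the transition state costs each partner distortion: the electronic distortion energy of partner A at B3LYP-D3(BJ)/def2-SVP in the gas phase, 2.5 kcal/mol, is smaller than that of partner B, 19.2 kcal/mol. Against this stands an electronic interaction energy of -19.3 kcal/mol between the two distorted partners at the transition state at B3LYP-D3(BJ)/def2-SVP in the gas phase. The 2.5 kcal/mol of electronic energy to distort partner A, the 19.2 kcal/mol of electronic energy to distort partner B and the electronic interaction energy of -19.3 kcal/mol between them add up to the barrier of 2.4 kcal/mol in electronic energy above the separated molecules at B3LYP-D3(BJ)/def2-SVP in the gas phase. The step has a 3.2 kcal/mol barrier in electronic energy above the separated molecules at B3LYP-D3(BJ)/def2-TZVP//B3LYP-D3(BJ)/def2-SVP in the gas phase. The blind forecast of 11.0 kcal/mol for the barrier in electronic energy above the separated molecules at B3LYP-D3(BJ)/def2-TZVP//B3LYP-D3(BJ)/def2-SVP in the gas phase lies 7.8 kcal/mol over the calculated value.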